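Which bonds have to be made and broken in `CC(=O)[N-:5][N+:4](C)=[CH2:1].NC(=O)[CH:6]=[CH2:3]>>CC(=O)[N:5]1[N:4](C)[CH2:1][CH2:3][C@@H:6]1C(N)=O`, and what does the barrier of this step come to?

Two bonds have to form, C1-C3 and N5-C6, and none has to break outright. The step drawn here, read from left to right, is a 1,3-dipolar cycloaddition of an azomethine imine to an alkene.

Look at the dipole, `[CH2:1]=[N+:4](C)[N-:5]C(C)=O`, as a chain of three atoms. C1, a methylene end, is double-bonded to N4, and N4 carries a methyl group and the formal positive charge. N5 is bonded to N4, carries the formal negative charge and bears an acetyl group. The alkene, `[CH2:3]=[CH:6]C(N)=O`, is acrylamide: its double bond C3-C6 joins a methylene end, C3, to C6, which bears one hydrogen and the carbamoyl group. In the same step, C1-N4 drops to a single bond and C3-C6 drops to a single bond. The product, `CC(=O)[N:5]1[C@@H:6](C(N)=O)[CH2:3][CH2:1][N:4]1C`, has a new five-membered ring and no formal charges. C1 and C3 are now ring methylene groups, N4 and N5 are neutral ring nitrogens with their methyl and acetyl groups, and C6 is a stereocentre as drawn.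

Barriers from the separated molecules, in electronic energy, in the gas phase, on geometries optimised at B3LYP-D3(BJ)/def2-SVP. This step's numbers are for its exo transition state. At B3LYP/def2-SVP this step's barrier is 11.8 kcal/mol, at B3LYP-D3(BJ)/def2-SVP 2.1 kcal/mol: a move by -9.7 kcal/mol. That move has a median of -9.6 kcal/mol in its class (339 steps computed alike) and runs from -10.8 kcal/mol to -8.3 kcal/mol in eight of ten: this step lies inside that span. The class's median added to the barrier at B3LYP/def2-SVP estimates the barrier at B3LYP-D3(BJ)/def2-SVP for a next step computed alike, 1.3 kcal/mol being the allowance: no fewer than eight of ten counted steps lay within the allowance. Left as they are, this step's two barriers are 9.7 kcal/mol apart; the sum comes to 2.2 kcal/mol with the median, 0.1 kcal/mol away: within the allowance. This step belongs to the 339 steps counted.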